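`O=[C:9](O)[O:3]O.C=[CH:4]C`

The carbonyl carbon C9 of `O=[C:9](O)[O:3]O` bears a doubly bound oxygen, a hydroxy group and O3, and O3 in turn carries a hydroxy group of its own. In `O=[C:9](O)[OH:3]` the same O3 carries a hydrogen. The partner is `C=[CH:4]C`, whose central carbon C4 bears a methyl group, a methylene end and H4. The hydroxy member runs as `O=[C:9](O)[O:3]O.C=[CH:4]C>>C=[C:4](C)[C:9](=O)O.O[OH:3]`.

Which bonds are involved, and where does the change sit? C4-C9 and H4-O3 form, while C4-H4 and C9-O3 break, and the reacting atoms form a ring of four atoms at the transition state. The one change, hydroxy for hydrogen, stands on O3, an atom that gains H4 and loses C9.

What should a hydroxy group on O3 do? The forecaster reasoned that a peroxide oxygen on C9 would be a far better leaving group than a plain hydroxyl oxygen, and that the departing fragment would carry partial negative charge more comfortably. It argued that the same peroxide would make C9 more electrophilic and help the attack of C4. It thought that O3 next to another oxygen would be a weaker base, but it judged this a minor effect. The forecaster concluded that the hydroxy member would have the lower barrier, and it guessed a size for the gap.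

What follows is electronic energy at ωB97M-V/def2-TZVP on geometries from B3LYP-D3(BJ)/def2-SVP in the gas phase wherever nothing else is named, with each barrier counted from the complex of the two partners. As to the two members, the blind forecast that the hydroxy member would have the lower barrier holds: the barrier in electronic energy above the complex of the two partners at ωB97M-V/def2-TZVP//B3LYP-D3(BJ)/def2-SVP in the gas phase for the hydroxy member, 75.8 kcal/mol, is lower than that for the hydrogen member, 84.9 kcal/mol. On the size of the gap, the blind forecast of 5.0 kcal/mol for the gap by which the hydroxy member would lie below the other, both barriers taken in electronic energy above the complex of the two partners at ωB97M-V/def2-TZVP//B3LYP-D3(BJ)/def2-SVP in the gas phase, came out 4.1 kcal/mol too small. In the calculation, the barrier in electronic energy above the complex of the two partners at ωB97M-V/def2-TZVP//B3LYP-D3(BJ)/def2-SVP in the gas phase of the hydroxy member lies 9.1 kcal/mol below that of the hydrogen member.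

What happens at the two transition states? The bond orders are of Wiberg's kind, in the IAO basis, at B3LYP-D3(BJ)/def2-SVP. Begin at O3 with H4-O3: the share of its change in bond order that H4-O3 has made at the transition state of the hydroxy member, 28%, is smaller than that at the transition state of the hydrogen member, 42%. Turning to C9-O3, the two members are about the same in the mean share of their change in bond order that the four forming and breaking bonds have made, the share of its change in bond order that C9-O3 has made and the synchronicity, all at the transition state.

C4 carries two of the changing bonds. For the new one, the share of its change in bond order that C4-C9 has made at the transition state of the hydrogen member, 48%, is smaller than that at the transition state of the hydroxy member, 56%. For C4-H4, the share of its change in bond order that C4-H4 has made at the transition state of the hydroxy member, 47%, is smaller than that at the transition state of the hydrogen member, 60%.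

How do the bonds stand within one member? At the transition state of the hydroxy member, C4-C9 is further along than H4-O3, and C4-H4 and C9-O3 are about equally far along at the transition state of the hydroxy member. C4-C9 and C9-O3 are about equally far along at the transition state of the hydrogen member, and at the transition state of the hydrogen member, C9-O3 and H4-O3 are about equally far along. Along the path, the transition state is central in both members.

Where does each step end? The reaction energy in electronic energy between the minima at the two ends of the path at ωB97M-V/def2-TZVP//B3LYP-D3(BJ)/def2-SVP in the gas phase for the hydrogen member, 3.1 kcal/mol, is higher than that for the hydroxy member, -2.0 kcal/mol.

A second pair of barrier values comes from the geometry calculation itself. The hydroxy member has a barrier for the hydroxy member of 71.7 kcal/mol in electronic energy above the complex of the two partners at B3LYP-D3(BJ)/def2-SVP in the gas phase. The hydrogen member has a barrier for the hydrogen member of 82.5 kcal/mol in electronic energy above the complex of the two partners at B3LYP-D3(BJ)/def2-SVP in the gas phase.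

Does the barrier go along with the share of change in H4-O3 at the transition state?

In this pair the lower barrier in electronic energy above the complex of the two partners at ωB97M-V/def2-TZVP//B3LYP-D3(BJ)/def2-SVP in the gas phase goes with the smaller share of its change in bond order that H4-O3 has made at the transition state.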